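The bonds to be made and broken can be read from the drawn step `CC(C)(C)c1cc[c:8]([O:5][C:6](C)=[S:9])cc1>>CC(C)(C)c1cc[c:8]([S:9][C:6](C)=[O:5])cc1`: C8-S9 forms and C8-O5 breaks. C8 is a ring carbon, and the same ring also carries a tert-butyl group. In the reactant O5 links C8 to C6, and C6 carries a methyl group and S9. In the product S9 takes that linking place, O5-C6 rises to a double bond and C6-S9 drops to a single bond. The step drawn here, read from left to right, is a 1,3 shift of an aryl group from oxygen to sulfur in O-aryl thiono compounds.

The saddle point and the minima on both sides were optimised at B3LYP-D3(BJ)/def2-SVP, and each further level here is a single point on those structures. How high does the saddle point lie above the reactant? Where does the product lie relative to the reactant? And how far do these numbers differ from level to level?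

The setting, unless another is named: electronic energy, B3LYP-D3(BJ)/def2-SVP, the gas phase, with a barrier measured from the reactant at its lowest located minimum. The calculation gives a 42.5 kcal/mol barrier at B3LYP-D3(BJ)/def2-SVP in the gas phase, in electronic energy, above the reactant at its lowest located minimum. For the step as a whole, the optimised structures have a reaction energy of -11.1 kcal/mol at B3LYP-D3(BJ)/def2-SVP in the gas phase, in electronic energy, between the reactant and the product, each at its lowest located minimum.

With the basis set alone exchanged, the single points come to a 41.9 kcal/mol barrier at B3LYP-D3(BJ)/6-31G(d)//B3LYP-D3(BJ)/def2-SVP in the gas phase, in electronic energy, above the reactant at its lowest located minimum. Between the two end structures they yield a reaction energy of -10.4 kcal/mol at B3LYP-D3(BJ)/6-31G(d)//B3LYP-D3(BJ)/def2-SVP in the gas phase, in electronic energy, between the reactant and the product, each at its lowest located minimum. With B3LYP-D3(BJ)/def2-SVP as the reference, B3LYP-D3(BJ)/6-31G(d)//B3LYP-D3(BJ)/def2-SVP moves the barrier, counted from the reactant at its lowest located minimum, by no more than 0.6 kcal/mol, in electronic energy in the gas phase: the two values count as about the same.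

What stands at the saddle point when functional and basis set both differ? The computed answer is a 47.3 kcal/mol barrier at M06-2X/def2-TZVP//B3LYP-D3(BJ)/def2-SVP in the gas phase, in electronic energy, above the reactant at its lowest located minimum. For the whole step there is a reaction energy of -11.0 kcal/mol at M06-2X/def2-TZVP//B3LYP-D3(BJ)/def2-SVP in the gas phase, in electronic energy, between the reactant and the product, each at its lowest located minimum. With B3LYP-D3(BJ)/def2-SVP as the reference, M06-2X/def2-TZVP//B3LYP-D3(BJ)/def2-SVP gives a barrier, counted from the reactant at its lowest located minimum, that is 4.8 kcal/mol higher, in electronic energy in the gas phase.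

One level remains, with another functional and the basis set of the level just named, and its single points come to a 44.6 kcal/mol barrier at ωB97M-V/def2-TZVP//B3LYP-D3(BJ)/def2-SVP in the gas phase, in electronic energy, above the reactant at its lowest located minimum. The two end structures then stand at a reaction energy of -12.2 kcal/mol at ωB97M-V/def2-TZVP//B3LYP-D3(BJ)/def2-SVP in the gas phase, in electronic energy, between the reactant and the product, each at its lowest located minimum. With B3LYP-D3(BJ)/def2-SVP as the reference, ωB97M-V/def2-TZVP//B3LYP-D3(BJ)/def2-SVP gives a barrier, counted from the reactant at its lowest located minimum, that is 2.1 kcal/mol higher, in electronic energy in the gas phase.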